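To the forecaster, the ring `C[C@H:8]1[CH2:7]N=C[O:1]1` would come apart at the methyl-bearing carbon C8. The drawn structures set the frame. C8 sits in a ring of five atoms, joined to O1, to the methylene carbon C7, to a methyl group and to H8. On the way to `C[C-:8]=[O+:1]/C=N\[CH3:7]` the C8-C7 bond breaks and the ring opens. The C8-H8 bond breaks, and the C7-H8 bond forms, so C7 ends as the methyl group on nitrogen. C8, H8 and C7 are the reacting atoms, and they make up a ring of three atoms at the transition state. In the product as drawn, C8 bears a formal negative charge and O1 a formal positive charge, and C8 keeps only its methyl group and O1 as neighbours.

The forecaster reasoned that C8 would be left as a divalent centre supported only by the lone pair on O1. The forecaster concluded that such a product should lie high above the closed ring. It reasoned that a hydrogen crossing between two directly bonded carbons would have to pass through a tight three-centre arrangement. The forecaster thought that this passage would be costly while the same carbon-carbon bond stretches toward breaking. The methyl group on C8 and the lone pair on O1 were expected to help, but the forecaster judged that neither would make up for creating a divalent carbon. On the barrier, the forecaster expected a value above the range usual for pericyclic steps. Because the product should lie so high, the forecaster expected the transition state to look like it. The ring bond was expected to be largely broken there, and H8 was expected to have passed the midpoint of its crossing. The forecaster therefore guessed a late transition state.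

The geometry comes next. The ring bond starts from a C8-C7 distance of 1.56 Å at the reactant end of the path, and the bond to the migrating hydrogen from a C8-H8 distance of 1.10 Å. At the saddle point the calculation gives lengths of 1.27 Å for C7-H8 and 1.36 Å for C8-H8 and 2.39 Å for C8-C7 at the transition state. For the position of H8 between its two carbons, C7-H8 at the transition state, 1.27 Å, is shorter than C8-H8, 1.36 Å. The new bond settles at a C7-H8 distance of 1.10 Å at the product end of the path.

How far each bond has changed is a matter of bond orders; the bond orders are of Wiberg's kind, in the IAO basis and the charges are IAO charges, at B3LYP-D3(BJ)/def2-SVP. The calculation gives a C7-H8 bond order of 0.51 at the transition state, a C8-H8 bond order of 0.43 and a C8-C7 bond order of 0.33. The bond that C8 keeps to oxygen shows a C8-O1 bond order of 1.07. Expressed as progress, C7-H8 has covered 54% of the way to its product bond order, and C8-H8 has covered 55% of the way to its product bond order. For the ring bond, C8-C7 has covered 67% of the way to its product bond order. Over the whole set, the three forming and breaking bonds have made 58% of their change in bond order on average. As to the course of the path, the path runs in one stage. The charges at the carbon left behind are 0.08 e on C8 at the reactant end of the path and -0.04 e on C8 at the transition state.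

The energies remain. For these, the level is M06-2X/def2-TZVP//B3LYP-D3(BJ)/def2-SVP in the gas phase and the energies are given in electronic energy, unless something else is named; a barrier is counted from the minimum at the reactant end of the path. The calculation gives a barrier of 88.9 kcal/mol in electronic energy above the minimum at the reactant end of the path at M06-2X/def2-TZVP//B3LYP-D3(BJ)/def2-SVP in the gas phase. For the ring opening as a whole it gives a reaction energy of 76.2 kcal/mol in electronic energy between the minima at the two ends of the path at M06-2X/def2-TZVP//B3LYP-D3(BJ)/def2-SVP in the gas phase.

The guesses can now be taken one at a time. On the height of the climb: the blind forecast of 78.0 kcal/mol for the barrier in electronic energy above the minimum at the reactant end of the path at M06-2X/def2-TZVP//B3LYP-D3(BJ)/def2-SVP in the gas phase came out 10.9 kcal/mol too low. On the new bond to hydrogen: the blind forecast of 1.42 Å for C7-H8 at the transition state came out 0.15 Å too long, which counts as a hit. On the ring bond: the forecast of 2.10 Å for C8-C7 came out 0.29 Å too short. On the place of the saddle point along the path: the blind forecast that the transition state would be late does not hold: this is a central transition state.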